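In `CC(C)O[C@@H](C)[CH:6]=[O:1]` the carbonyl carbon C6 is double-bonded to O1 and joined to a stereogenic carbon that carries a methyl group and an isopropoxy group. In `[CH3:5][OH:8]` the carbon C5 bears H5 and the oxygen O8, and O8 bears H8. The reaction as drawn is `[CH3:5][OH:8].CC(C)O[C@@H](C)[CH:6]=[O:1]>>[CH2:5]=[O:8].CC(C)O[C@@H](C)[CH2:6][OH:1]`. As drawn, H5-C6 and H8-O1 form, and H5-C5 and O8-H8 break. The step drawn here, read from left to right, is an uncatalysed transfer of two hydrogens from an alcohol to a carbonyl group.

From the structures one would expect two bonds to break and two to form at once. The forecaster reasoned that the cleavage of H5-C5 would be poorly assisted without an oxide or a metal centre. It expected considerable bond stretching and a costly climb from the separated molecules. The forecaster reasoned that formaldehyde should be the least stabilized carbonyl compound here. It expected the alkoxy-bearing branch to stabilize the other carbonyl group somewhat. The forecaster concluded that the transfer as written should run uphill.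

For the height of the barrier, energies are given in electronic energy at ωB97M-V/def2-TZVP//B3LYP-D3(BJ)/def2-SVP in the gas phase, unless something else is named, and a barrier is counted from the separated molecules. The calculation gives a 28.9 kcal/mol barrier in electronic energy above the separated molecules at ωB97M-V/def2-TZVP//B3LYP-D3(BJ)/def2-SVP in the gas phase. The blind forecast of 35.0 kcal/mol for the barrier in electronic energy above the separated molecules at ωB97M-V/def2-TZVP//B3LYP-D3(BJ)/def2-SVP in the gas phase was 6.1 kcal/mol too high.

Adding zero-point energy leads to a 26.9 kcal/mol barrier in electronic energy with zero-point energy above the separated molecules at ωB97M-V/def2-TZVP//B3LYP-D3(BJ)/def2-SVP in the gas phase. The enthalpy of activation is the heat content of the saddle point minus that of the separated reactants, with zero-point and thermal energy included. As an enthalpy, the step shows a 25.6 kcal/mol barrier in enthalpy above the separated molecules at ωB97M-V/def2-TZVP//B3LYP-D3(BJ)/def2-SVP in the gas phase. Free energy brings a 38.9 kcal/mol barrier in free energy (harmonic, 1 atm) above the separated molecules at ωB97M-V/def2-TZVP//B3LYP-D3(BJ)/def2-SVP in the gas phase. The treatment of the low modes leads to a 39.3 kcal/mol barrier in free energy (low modes after Grimme, 1 atm) above the separated molecules at ωB97M-V/def2-TZVP//B3LYP-D3(BJ)/def2-SVP in the gas phase. The standard state comes next, with a 37.0 kcal/mol barrier in free energy (harmonic, 1 M) above the separated molecules at ωB97M-V/def2-TZVP//B3LYP-D3(BJ)/def2-SVP in the gas phase. Both choices combined give a 37.4 kcal/mol barrier in free energy (low modes after Grimme, 1 M) above the separated molecules at ωB97M-V/def2-TZVP//B3LYP-D3(BJ)/def2-SVP in the gas phase.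

The same geometries can be carried to other levels: keeping the structures of the saddle point and of the minima on both sides as B3LYP-D3(BJ)/def2-SVP gave them, the barrier in electronic energy above the separated molecules in the gas phase is 19.6 kcal/mol at B3LYP-D3(BJ)/def2-SVP, 23.7 kcal/mol at B3LYP-D3(BJ)/6-31G(d), 27.3 kcal/mol at M06-2X/def2-TZVP, 17.3 kcal/mol at PBE0-D3(BJ)/def2-SVP and 28.9 kcal/mol at ωB97M-V/def2-TZVP. Against the geometry's own level, in electronic energy in the gas phase, the change from B3LYP-D3(BJ)/def2-SVP to B3LYP-D3(BJ)/6-31G(d)//B3LYP-D3(BJ)/def2-SVP raises the barrier, counted from the separated molecules, by 4.1 kcal/mol. Next, in electronic energy in the gas phase, the change from B3LYP-D3(BJ)/def2-SVP to M06-2X/def2-TZVP//B3LYP-D3(BJ)/def2-SVP raises the barrier, counted from the separated molecules, by 7.7 kcal/mol. Finally, in electronic energy in the gas phase, the change from B3LYP-D3(BJ)/def2-SVP to PBE0-D3(BJ)/def2-SVP//B3LYP-D3(BJ)/def2-SVP lowers the barrier, counted from the separated molecules, by 2.3 kcal/mol.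

The path closes with a reaction energy of 4.9 kcal/mol in electronic energy between the minima at the two ends of the path at ωB97M-V/def2-TZVP//B3LYP-D3(BJ)/def2-SVP in the gas phase. The geometry's own level has a reaction energy of 6.0 kcal/mol in electronic energy between the minima at the two ends of the path at B3LYP-D3(BJ)/def2-SVP in the gas phase. The products and reactants apart show a reaction energy of 1.6 kcal/mol in electronic energy between the separate, relaxed molecules of the two sides at ωB97M-V/def2-TZVP//B3LYP-D3(BJ)/def2-SVP in the gas phase. For the energy of the step, the blind forecast of 4.0 kcal/mol for the reaction energy in electronic energy between the separate, relaxed molecules of the two sides at ωB97M-V/def2-TZVP//B3LYP-D3(BJ)/def2-SVP in the gas phase was 2.4 kcal/mol too high.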